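What did the forecaster have in front of it? The drawn structures, the list of bonds that change, and the method to be used. It had no energy, no length, no bond order. I start from the same place.

I name the molecules before anything else: partner A is `[CH2:4]=[CH:8]/[CH:7]=[CH:2]/c1ccco1`, which bears C2, C4, C7 and C8, and partner B is `O=C/[CH:9]=[CH:6]/Cl`, which bears C6 and C9. The whole change is `c1coc(/[CH:2]=[CH:7]/[CH:8]=[CH2:4])c1.O=C/[CH:9]=[CH:6]/Cl>>O=C[C@@H:9]1[C@@H:2](c2ccco2)[CH:7]=[CH:8][CH2:4][C@H:6]1Cl`. I read it atom by atom. C2 bears the furyl ring. C4 is the methylene end of the same chain. C9 bears the aldehyde group, and C6 bears the chlorine. C4-C6 forms. C2-C9 forms. The reacting atoms make a ring of six at the transition state, and the arrangement is exo.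

Now the forecast. The forecaster reasoned that the furyl ring feeds electrons into the diene chain, and it reasoned that the aldehyde group pulls them out of the other alkene. It expected the flow of electrons to run from the diene into the empty orbital of its partner. The forecaster argued that the furyl group should raise the orbital weight at the remote end of the chain. It thought the aldehyde group would do the same for the accepting orbital at the carbon remote from it. The junction of those two remote carbons should then be the tighter one at the saddle point, and the junction of the two substituted carbons should stay the more open one. For the barrier, the forecaster reasoned that the two substituents should bring it below that of a plain pairing. It expected the exo arrangement to add only a small cost. The forecaster judged that both new bonds would still be long and the diene still nearly flat, so it expected an early saddle point.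

I turn to the optimised geometry, one bond at a time. The methylene end meets the chlorine-bearing carbon with a C4-C6 distance of 2.00 Å at the transition state. The forecast of 2.10 Å for C4-C6 was 0.10 Å too long, which counts as a hit. On the other side of the ring I find a C2-C9 distance of 2.71 Å. For this bond, the forecast of 2.55 Å for C2-C9 was 0.16 Å too short.

How far have the bonds come? A convention is needed here: the charges are IAO charges and the bond orders are of Wiberg's kind, in the IAO basis, at B3LYP-D3(BJ)/def2-SVP. By that count, C4-C6 stands at 48% of its change in bond order at the transition state, and C2-C9 stands at 18% of its change in bond order. Over the pair, the two forming bonds have made 33% of their change in bond order on average. On the place of the saddle point along the path, the blind forecast that the transition state would be early holds: this is an early transition state.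

The height remains. I fix the convention: what follows is electronic energy at ωB97M-V/def2-TZVP on geometries from B3LYP-D3(BJ)/def2-SVP in the gas phase wherever nothing else is named, with each barrier counted from the separated molecules. The calculation gives a barrier in electronic energy above the separated molecules at ωB97M-V/def2-TZVP//B3LYP-D3(BJ)/def2-SVP in the gas phase that comes to 17.3 kcal/mol. As to that height, the blind forecast of 17.5 kcal/mol for the barrier in electronic energy above the separated molecules at ωB97M-V/def2-TZVP//B3LYP-D3(BJ)/def2-SVP in the gas phase was 0.2 kcal/mol too high, which counts as a hit.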